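The question is how high the barrier of the step `O=[S@:2]1[CH2:6][CH:4]=[CH:5][C@H:1](C(F)(F)F)[O:9]1>>O=[S:2]=[O:9].FC(F)(F)/[CH:1]=[CH:5]/[CH:4]=[CH2:6]` lies, and what its transition state looks like. The forecaster could see the structures, the bonds that change, the level and the medium, and it could see no number of the calculation.

The reactant is a six-membered ring of S2, C6, C4, C5, C1 and O9. S2 carries one further oxygen, C1 carries the trifluoromethyl group, and C4 and C5 share the ring double bond. As drawn, C6-S2 and C1-O9 break, C4-C5 drops to a single bond, C6-C4 and C5-C1 rise to double bonds, and O9-S2 rises to a double bond. Two molecules leave the ring: sulfur dioxide and a conjugated diene with the trifluoromethyl group at one end.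

As drawn, from left to right, this step is a retro-hetero-Diels-Alder loss of sulfur dioxide from a sultine to a diene.

The forecaster judged C6-S2 to be long and weak from the start. It reasoned that sulfur would readily accept electron density during the change to sulfur dioxide, so C6-S2 should be strongly stretched at the transition state. The forecaster thought that C1-O9 would start shorter and stronger, and it expected the cleavage of that bond to build up partial positive character at C1. It argued that the strongly electron-withdrawing trifluoromethyl group should resist such character, which should keep C1-O9 comparatively intact at the transition state. The forecaster concluded that a transition state with both bonds already long should lie late on the path. For the barrier, the forecaster reasoned that weak bonds in the ring and stabilised products should keep the climb moderate.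

Now to the calculation, and to the geometry of the carbon-sulfur bond. The optimised reactant has C6-S2 measuring 1.85 Å at the reactant end of the path, and the transition state has C6-S2 measuring 2.33 Å at the transition state. The forecast of 2.45 Å for C6-S2 was 0.12 Å too long, which counts as a hit.

The carbon-oxygen bond comes next. The same reactant structure has C1-O9 measuring 1.42 Å at the reactant end of the path, and the saddle point has C1-O9 measuring 1.93 Å at the transition state. The forecast of 2.05 Å for C1-O9 was 0.12 Å too long, which counts as a hit.

The next question is how far the bonds have come, and for this the charges are IAO charges and the bond orders are of Wiberg's kind, in the IAO basis, at B3LYP-D3(BJ)/def2-SVP. The two breaking bonds show C6-S2 with a bond order of 0.40 at the transition state and C1-O9 with a bond order of 0.42. The bonds between the ring carbons show C6-C4 with a bond order of 1.42, C4-C5 with a bond order of 1.44 and C5-C1 with a bond order of 1.37. The sulfur-oxygen link of the ring shows O9-S2 with a bond order of 1.10. C6-S2 has covered 55% of the way to its product bond order, and C1-O9 has covered 56% of the way to its product bond order. At the transition state, C1-O9 and C6-S2 are about equally far along, with a synchronicity of 0.99 at the transition state. The forecaster's guess that C1-O9 would stay comparatively intact does not hold. The path runs in one stage. The two breaking bonds have made 55% of their change in bond order on average at the transition state. The blind forecast that the transition state would be late does not hold: this is a central transition state.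

That leaves the energies, and for these energies are given in electronic energy at ωB97M-V/def2-TZVP//B3LYP-D3(BJ)/def2-SVP in the gas phase, unless something else is named, and a barrier is counted from the reactant at its lowest located minimum. The step as a whole comes with a reaction energy of 7.3 kcal/mol in electronic energy between the separate, relaxed molecules of the two sides at ωB97M-V/def2-TZVP//B3LYP-D3(BJ)/def2-SVP in the gas phase. As for the climb to the transition state, with the saddle point and the minima on both sides kept as optimised at B3LYP-D3(BJ)/def2-SVP, the barrier in electronic energy above the reactant at its lowest located minimum in the gas phase comes to 22.6 kcal/mol at B3LYP-D3(BJ)/def2-SVP, 29.2 kcal/mol at ωB97X-D/6-311+G(d,p), 31.3 kcal/mol at ωB97X-D/def2-SVP, 27.4 kcal/mol at ωB97X-D/def2-TZVP and 29.0 kcal/mol at ωB97M-V/def2-TZVP. The blind forecast of 24.0 kcal/mol for the barrier in electronic energy above the reactant at its lowest located minimum at ωB97M-V/def2-TZVP//B3LYP-D3(BJ)/def2-SVP in the gas phase was 5.0 kcal/mol too low.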